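Question: what barrier does each level of theory give for this step, and how far does each single-point value stand from the value at the level of the optimised geometries?

On the left of `CC(C)(C)[C:3]([CH:6]=[CH2:2])=[CH2:4].FC(F)[CH:8]=[O:7]>>CC(C)(C)[C:3]1=[CH:6][CH2:2][C@H:8](C(F)F)[O:7][CH2:4]1`, a tert-butyl group sits on C3, an inner carbon of the diene `[CH2:2]=[CH:6][C:3](=[CH2:4])C(C)(C)C`, and C3 is bonded to the methylene end C4. The other methylene end, C2, is bonded to C6, the second inner carbon, which bears a hydrogen. The partner `[O:7]=[CH:8]C(F)F` has its difluoromethyl group on the carbonyl carbon C8, which is double-bonded to the oxygen O7. Two bonds form, C2-C8 and C4-O7. C8-O7 drops to a single bond, as do C2-C6 and C3-C4, and C6-C3 rises to a double bond. The product `CC(C)(C)[C:3]1=[CH:6][CH2:2][C@H:8](C(F)F)[O:7][CH2:4]1` carries a six-membered ring of C3, C6, C2, C8, O7 and C4, with the tert-butyl group on C3 and the difluoromethyl group on C8.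

The step drawn here, read from left to right, is a hetero-Diels-Alder reaction of a diene with a heterodienophile.

The saddle point and the minima on both sides were optimised at B3LYP-D3(BJ)/def2-SVP in the gas phase, and every other level named below is a single point on those geometries. At the saddle point the reacting atoms form a ring of six atoms, and its shape is endo, with the difluoromethyl group as the reference group.

How high is the barrier at each level, and what reaction energy goes with each? For all that comes now, unless the sentence names something else, read every energy as electronic energy at B3LYP-D3(BJ)/def2-SVP in the gas phase and every barrier as measured from the separated molecules. The level of the optimisation itself gives the step a 10.1 kcal/mol barrier at B3LYP-D3(BJ)/def2-SVP in the gas phase, in electronic energy, above the separated molecules. The first single point yields a 13.0 kcal/mol barrier at M06-2X/6-31G(d)//B3LYP-D3(BJ)/def2-SVP in the gas phase, in electronic energy, above the separated molecules. With another basis set, the next single point comes to a 16.8 kcal/mol barrier at M06-2X/def2-TZVP//B3LYP-D3(BJ)/def2-SVP in the gas phase, in electronic energy, above the separated molecules. A change of functional at that basis set then brings a 17.9 kcal/mol barrier at ωB97X-D/def2-TZVP//B3LYP-D3(BJ)/def2-SVP in the gas phase, in electronic energy, above the separated molecules.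

Now the two ends of the step, the diene and its partner on one side and the ring on the other. The level of the optimisation assigns them a -37.9 kcal/mol reaction energy at B3LYP-D3(BJ)/def2-SVP in the gas phase, in electronic energy, between the separate, relaxed molecules of the two sides. The first single point yields a -43.9 kcal/mol reaction energy at M06-2X/6-31G(d)//B3LYP-D3(BJ)/def2-SVP in the gas phase, in electronic energy, between the separate, relaxed molecules of the two sides. The next one comes to a -38.2 kcal/mol reaction energy at M06-2X/def2-TZVP//B3LYP-D3(BJ)/def2-SVP in the gas phase, in electronic energy, between the separate, relaxed molecules of the two sides. The last one brings a -35.9 kcal/mol reaction energy at ωB97X-D/def2-TZVP//B3LYP-D3(BJ)/def2-SVP in the gas phase, in electronic energy, between the separate, relaxed molecules of the two sides.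

How far, then, does each single-point barrier stand from the barrier at the level of the geometries? Going from B3LYP-D3(BJ)/def2-SVP to M06-2X/6-31G(d)//B3LYP-D3(BJ)/def2-SVP, in electronic energy in the gas phase, raises the barrier, counted from the separated molecules, by 2.9 kcal/mol. For the second single point, going from B3LYP-D3(BJ)/def2-SVP to M06-2X/def2-TZVP//B3LYP-D3(BJ)/def2-SVP, in electronic energy in the gas phase, raises the barrier, counted from the separated molecules, by 6.7 kcal/mol. For the third, going from B3LYP-D3(BJ)/def2-SVP to ωB97X-D/def2-TZVP//B3LYP-D3(BJ)/def2-SVP, in electronic energy in the gas phase, raises the barrier, counted from the separated molecules, by 7.8 kcal/mol.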